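`C/[N:3]=[N+:8](\C)[N-:5]C(=O)C(F)(F)F.c1csc([C:6]#[CH:4])c1>>C[N:3]1[N:8](C)[N:5](C(=O)C(F)(F)F)[C:6](c2cccs2)=[CH:4]1`

`COC(=O)[N-:5]/[N+:8](C)=[N:3]/C.c1csc([C:6]#[CH:4])c1>>COC(=O)[N:5]1[N:8](C)[N:3](C)[CH:4]=[C:6]1c1cccs1`

Taken from left to right as drawn, the one reaction is a 1,3-dipolar cycloaddition of an azimine to an alkyne and so is the other.

The trifluoroacetyl member and the methoxycarbonyl member share one alkyne and one nitrogen chain. The alkyne carries a thiophene ring on C6 and a hydrogen on C4. The chain runs N3, N8, N5, with a methyl group on N3 and another on N8. On the left-hand side of each reaction stand two separate molecules: the alkyne and the open chain, which has a formal plus charge on N8 and a formal minus charge on N5. On the right-hand side stands one molecule, a five-membered ring of N3, N8, N5, C6 and C4, with both formal charges gone. The right-hand side has two bonds that the left-hand side lacks: N3-C4 and N5-C6. No bond breaks outright. N3-N8 drops to a single bond, and C4-C6 changes from a triple bond to the double bond of the ring. The one group that changes is the one on N5: trifluoroacetyl in the trifluoroacetyl member, methoxycarbonyl in the methoxycarbonyl member. Its carbonyl carbon is bonded directly to N5 on both sides, so the group sits on an atom whose bonds change. On the left-hand side that atom is the end of the chain; on the right-hand side it is a ring atom, bonded to N8 and C6.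

Either member's reaction energy is a difference between the separate, relaxed molecules of the two sides: right-hand side less left-hand side; structures are not part of the comparison: reactants and products are the gas-phase ones in both media; a difference of 1.0 kcal/mol or less is too close to call; above that, the lower reaction energy is the more negative or less positive one; the reaction energies compared are electronic ones, from the single level B3LYP-D3(BJ)/def2-SVP. In the gas phase, -63.4 kcal/mol is computed as the reaction energy of the trifluoroacetyl member, -63.7 kcal/mol as that of the methoxycarbonyl member; with a difference of 0.3 kcal/mol no lower member is named. The trifluoroacetyl member's reaction energy in a conductor-like polarizable continuum model of acetonitrile amounts to -54.6 kcal/mol, the methoxycarbonyl member's to -56.2 kcal/mol: the methoxycarbonyl member is lower in reaction energy by 1.6 kcal/mol. The methoxycarbonyl member's reaction energy less the trifluoroacetyl member's equals the energy of an exchange on paper, in which the methoxycarbonyl member's reaction runs forwards and the trifluoroacetyl member's backwards. Putting the conductor-like model of acetonitrile in place of the gas phase shifts the trifluoroacetyl member's reaction energy by +8.8 kcal/mol and the methoxycarbonyl member's by +7.5 kcal/mol: the difference goes from -0.3 kcal/mol to -1.6 kcal/mol, a change of 1.3 kcal/mol. The count for this class covers 570 pairs built from 377 reactions: one reaction energy shifts by 6.7 kcal/mol and a pair's difference by 1.4 kcal/mol (median sizes); in eight pairs out of ten the difference changes by 3.1 kcal/mol at most; ranking is possible in the gas phase for 447 pairs: in the conductor-like model of acetonitrile the ranking comes out the same in 399, opposite in 4, too close to call in 44; this pair was itself counted. In the case of one more pair from this class, no correction is applied: the difference in the gas phase is taken over in the conductor-like model of acetonitrile, and eight times out of ten that misses by 3.1 kcal/mol or less; the ranking is kept in 399 of 447 ranked pairs; single reaction energies are shifted at least twice as much, 6.7 kcal/mol against 1.4 kcal/mol in the median; the counts compare one setting with the other and give no verdict on the continuum model. This pair's own difference changes by 1.3 kcal/mol between the two settings, within the rule's 3.1 kcal/mol; in the gas phase no lower member can be named, while in the conductor-like model of acetonitrile the methoxycarbonyl member lies lower.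

How often such an estimate holds was counted on some computed cases of the class; for further cases it may hold less often.

On the same geometries the more reliable ωB97M-V/def2-TZVP gives gas-phase reaction energies of -60.4 kcal/mol for the trifluoroacetyl member and -62.3 kcal/mol for the methoxycarbonyl member. By those values the methoxycarbonyl member has the lower reaction energy.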